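`C[C:5](=[CH2:1])[O:9][CH2:6]/[CH:7]=[CH:2]/C1CCCC1`

The ring in which the bonds change holds six atoms, running C1, C5, O9, C6, C7 and C2 around its edge, and at the transition state it has the shape of a boat. The reactant is `C[C:5](=[CH2:1])[O:9][CH2:6]/[CH:7]=[CH:2]/C1CCCC1`, in which the oxygen atom O9 joins two carbon chains. On one side of O9 stands C5, which also bears a methyl group and is double-bonded to C1, a methylene end with two hydrogens. On the other side stands the methylene carbon C6, which is attached to C7. C7 carries one hydrogen and is double-bonded to C2. C2 carries one hydrogen and a cyclopentyl group, and across this double bond the cyclopentyl group and C6 are drawn trans, giving the (E) alkene. The cyclopentyl group is a saturated ring of five carbons with no further substituent. The two ends of the six-atom chain are C1 and C2, so a bond between them closes the ring. The new bond C1-C2 forms, and O9-C6 breaks in the same step. Around the ring, C5-O9 rises to a double bond, C6-C7 rises to a double bond, C1-C5 drops to a single bond, and C7-C2 drops to a single bond. The product is `C[C:5]([CH2:1][C@H:2](C1CCCC1)[CH:7]=[CH2:6])=[O:9]`, a ketone with O9 as its carbonyl oxygen on C5. The methyl group stays on C5, which makes this end of the product a methyl ketone. C1 is now a methylene link between C5 and C2. The cyclopentyl group stays on C2, which is now a saturated stereocentre, drawn as one enantiomer, bearing C1, C7, the cyclopentyl group and one hydrogen. C7 and C6 make up a terminal alkene attached to C2, with C6 as its methylene end. A card of this reaction's class is counted over 42 reactions that we have computed ourselves, each with a path that joins its two ends; each is, as drawn, a Claisen-type [3,3]-sigmatropic rearrangement of an allyl vinyl or allyl aryl ether, sulfide or amine; all of them are computed here along the path that passes through a boat-shaped saddle point, start from a 2,6-disubstituted allyl vinyl ether, and vary in the (E) group on the end carbon of the allyl part, with a methyl group on the oxygen-bearing vinyl carbon. The level is ωB97M-V/def2-TZVP//B3LYP-D3(BJ)/def2-SVP in the gas phase, the energies are electronic, and a barrier counts from the minimum at the reactant end of the path. From 33.7 kcal/mol to 35.5 kcal/mol run the middle eight tenths of the card's barriers; the median of all is 34.9 kcal/mol. As an estimate for a member left out, the median of the others has a mean absolute error of 0.5 kcal/mol; for 98% of the members it lies within two kcal/mol. The card's estimate for this reaction, made without it, comes to 34.9 kcal/mol. Calculated, the barrier is 35.0 kcal/mol. Against the card's middle eight tenths this barrier lies inside the span. The estimate came out 0.1 kcal/mol too low, a miss smaller than the card's mean error of 0.5 kcal/mol. At the saddle point, for C1-C2 the card's middle eight tenths run from 2.38 Å to 2.45 Å, the card's estimate is 2.42 Å, the calculated length 2.43 Å; for O9-C6 the card's middle eight tenths run from 1.93 Å to 2.02 Å, the card's estimate is 1.97 Å, the calculated length 1.98 Å. Judged by how far the bond changes have come, the transition state is central.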